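The reactant `COC(=O)[C:5]1=[C:6](C2CC2)[CH2:7][O:8][C:4](=O)[CH2:1]1` is a ring of six atoms. A methyl ester group sits on C5 and a cyclopropyl group on C6, the two carbons of the ring double bond. C1 is a methylene carbon between C5 and the ring carbonyl carbon C4, and C7 is a methylene carbon between C6 and the ring oxygen O8. What is drawn is the reaction `COC(=O)[C:5]1=[C:6](C2CC2)[CH2:7][O:8][C:4](=O)[CH2:1]1>>COC(=O)[C:5]([C:6](C1CC1)=[CH2:7])=[CH2:1].O=[C:4]=[O:8]`. The step drawn here, read from left to right, is a retro-hetero-Diels-Alder loss of carbon dioxide from a 3,6-dihydro-2-pyranone to a diene. C1-C4 breaks and C7-O8 breaks. C1-C5 rises to a double bond, C6-C7 rises to a double bond, and O8-C4 rises to a double bond. C5-C6 drops to a single bond.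

The forecaster judged the height of the barrier by weighing the sigma bonds lost against the pi bonds and carbon dioxide gained. The forecaster expected the ester group and the cyclopropyl group to lower the barrier slightly. The forecaster expected the formation of carbon dioxide and the extended conjugation of the diene ester to pull the reaction energy slightly downhill.

As a convention for what comes next, the level is ωB97M-V/def2-TZVP//B3LYP-D3(BJ)/def2-SVP in the gas phase and the energies are given in electronic energy, unless something else is named; a barrier is counted from the reactant at its lowest located minimum. The calculation arrives at a barrier of 50.1 kcal/mol in electronic energy above the reactant at its lowest located minimum at ωB97M-V/def2-TZVP//B3LYP-D3(BJ)/def2-SVP in the gas phase. On the height of the climb, the blind forecast of 34.0 kcal/mol for the barrier in electronic energy above the reactant at its lowest located minimum at ωB97M-V/def2-TZVP//B3LYP-D3(BJ)/def2-SVP in the gas phase came out 16.1 kcal/mol too low.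

Zero-point energy is the vibrational energy that every molecule retains at absolute zero. That correction gives a barrier of 47.1 kcal/mol in electronic energy with zero-point energy above the reactant at its lowest located minimum at ωB97M-V/def2-TZVP//B3LYP-D3(BJ)/def2-SVP in the gas phase. The thermal step to enthalpy brings a barrier of 47.3 kcal/mol in enthalpy above the reactant at its lowest located minimum at ωB97M-V/def2-TZVP//B3LYP-D3(BJ)/def2-SVP in the gas phase. Free energy comes out as a barrier of 46.5 kcal/mol in free energy (harmonic, 1 atm) above the reactant at its lowest located minimum at ωB97M-V/def2-TZVP//B3LYP-D3(BJ)/def2-SVP in the gas phase. Treating the low modes separately yields a barrier of 46.8 kcal/mol in free energy (low modes after Grimme, 1 atm) above the reactant at its lowest located minimum at ωB97M-V/def2-TZVP//B3LYP-D3(BJ)/def2-SVP in the gas phase. For the other standard state, the two treatments stand at a barrier of 46.5 kcal/mol in free energy (harmonic, 1 M) above the reactant at its lowest located minimum at ωB97M-V/def2-TZVP//B3LYP-D3(BJ)/def2-SVP in the gas phase and a barrier of 46.8 kcal/mol in free energy (low modes after Grimme, 1 M) above the reactant at its lowest located minimum at ωB97M-V/def2-TZVP//B3LYP-D3(BJ)/def2-SVP in the gas phase.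

Turning to the level of theory, on the geometries optimised at B3LYP-D3(BJ)/def2-SVP, the saddle point's and those of the minima on both sides, the barrier in electronic energy above the reactant at its lowest located minimum in the gas phase comes to 45.4 kcal/mol at B3LYP-D3(BJ)/def2-SVP, 41.9 kcal/mol at B3LYP-D3(BJ)/def2-TZVP, 51.1 kcal/mol at M06-2X/6-311+G(d,p) and 50.1 kcal/mol at ωB97M-V/def2-TZVP. Within one functional, going from B3LYP-D3(BJ)/def2-SVP to B3LYP-D3(BJ)/def2-TZVP//B3LYP-D3(BJ)/def2-SVP, in electronic energy in the gas phase, lowers the barrier, counted from the reactant at its lowest located minimum, by 3.5 kcal/mol. With another functional and basis set, going from B3LYP-D3(BJ)/def2-SVP to M06-2X/6-311+G(d,p)//B3LYP-D3(BJ)/def2-SVP, in electronic energy in the gas phase, raises the barrier, counted from the reactant at its lowest located minimum, by 5.7 kcal/mol.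

Solvent enters last. For acetonitrile, going from the gas phase to a conductor-like polarizable continuum model of acetonitrile at B3LYP-D3(BJ)/def2-SVP, in electronic energy, lowers the barrier, counted from the reactant at its lowest located minimum, by 1.5 kcal/mol, and going from the gas phase to the SMD (solvation model based on density) continuum model of acetonitrile at B3LYP-D3(BJ)/def2-SVP, in electronic energy, moves the barrier, counted from the reactant at its lowest located minimum, by 1.0 kcal/mol, which counts as about the same. For toluene, going from the gas phase to a conductor-like polarizable continuum model of toluene at B3LYP-D3(BJ)/def2-SVP, in electronic energy, moves the barrier, counted from the reactant at its lowest located minimum, by 0.8 kcal/mol, which counts as about the same, and going from the gas phase to the SMD (solvation model based on density) continuum model of toluene at B3LYP-D3(BJ)/def2-SVP, in electronic energy, moves the barrier, counted from the reactant at its lowest located minimum, by 0.3 kcal/mol, which counts as about the same.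

The step leads to a reaction energy in electronic energy between the minima at the two ends of the path at ωB97M-V/def2-TZVP//B3LYP-D3(BJ)/def2-SVP in the gas phase that comes to 1.3 kcal/mol. The geometry's own level has a reaction energy in electronic energy between the minima at the two ends of the path at B3LYP-D3(BJ)/def2-SVP in the gas phase that comes to 1.8 kcal/mol. The step closes on a reaction energy in electronic energy between the separate, relaxed molecules of the two sides at ωB97M-V/def2-TZVP//B3LYP-D3(BJ)/def2-SVP in the gas phase that comes to 5.3 kcal/mol. The blind forecast of -3.0 kcal/mol for the reaction energy in electronic energy between the separate, relaxed molecules of the two sides at ωB97M-V/def2-TZVP//B3LYP-D3(BJ)/def2-SVP in the gas phase came out 8.3 kcal/mol too low.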